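Which bonds change when this alkyne meets this sulfenic acid, and what does the calculation make of the step?

Start with the groups at the reacting atoms, as drawn: `C[Si](C)(C)[C:6]#[CH:9].C[S:3][OH:8]>>C[Si](C)(C)/[CH:6]=[CH:9]/[S@@:3](C)=[O:8]`.

As drawn, from left to right, this step is a syn addition of a sulfenic acid to an alkyne over five centres, giving the vinyl sulfoxide.

On the left stand two molecules. The alkyne has the triple bond C6-C9, with a trimethylsilyl group on C6 and one hydrogen on C9. The sulfenic acid has a sulfur, S3, that carries a methyl group and a single bond to O8, and O8 carries H8. On the right stands one molecule, the vinyl sulfoxide. New on this side are C6-H8 and C9-S3, and O8-H8 is gone: H8 passes from O8 to C6. C6-C9, triple on the left, is drawn double here. The sulfur-oxygen bond, single on the left, is also drawn double. C6 ends up bearing the silyl group and the former H8, and C9 keeps one hydrogen.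

One set of geometries, optimised at B3LYP-D3(BJ)/def2-SVP, serves both levels; a reaction energy is the difference between the separate, relaxed molecules of the two sides; all energies are electronic energies in the gas phase.

From B3LYP-D3(BJ)/def2-SVP to B3LYP-D3(BJ)/def2-TZVP this step's reaction energy goes from -19.9 kcal/mol to -26.0 kcal/mol, a shift of -6.1 kcal/mol.

Over 339 counted steps of this class, the same change of level shifts the reaction energy by -6.0 kcal/mol in the median, by -6.6 kcal/mol to -4.5 kcal/mol in eight of ten; among those counted, this step lies inside that span.

For a further step of this class, the reaction energy at B3LYP-D3(BJ)/def2-TZVP is estimated as the one at B3LYP-D3(BJ)/def2-SVP less 6.0 kcal/mol, usually to within 1.5 kcal/mol, that span's farthest reach from its median; that margin is on the change of level alone.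

This step by the rule: -19.9 kcal/mol less 6.0 kcal/mol comes to -25.9 kcal/mol; at B3LYP-D3(BJ)/def2-TZVP the calculation gives -26.0 kcal/mol, 0.1 kcal/mol away, inside the margin; the rule aside, 6.1 kcal/mol separates the value at B3LYP-D3(BJ)/def2-SVP from the value at B3LYP-D3(BJ)/def2-TZVP.

How often such an estimate holds was counted on some computed cases of the class; for further cases it may hold less often.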